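Look at `[CH:8]#[CH:6].C[S:1][OH:4]>>C[S@:1]([CH:6]=[CH2:8])=[O:4]` and ask which bonds have to be made and which broken: you make C8-H4 and C6-S1, and you break O4-H4. The step drawn here, read from left to right, is a syn addition of a sulfenic acid to an alkyne over five centres, giving the vinyl sulfoxide. What do you have on the left? Ethyne, `[CH:8]#[CH:6]`, whose carbons C6 and C8 each carry one hydrogen, and methanesulfenic acid, `C[S:1][OH:4]`, in which S1 bears a methyl group and O4 bears H4. And on the right? One molecule, methyl vinyl sulfoxide, `[CH2:8]=[CH:6][S@@:1](C)=[O:4]`. H4 passes from O4 to C8, and C8 ends with two hydrogens, C6 with one hydrogen and S1. What becomes of the link between the carbons? C8-C6, a triple bond on the left, is drawn as a double bond on the right. S1 in the product carries the methyl group, C6 and O4; you see the sulfur-oxygen bond drawn double there, and the drawing specifies the configuration at S1. Electronic energies in the gas phase are used throughout; both levels are run on one set of geometries, from B3LYP-D3(BJ)/def2-SVP; by reaction energy is meant the difference between the separate, relaxed molecules of the two sides. The reaction energy of this step is -30.1 kcal/mol at M06-2X/def2-TZVP, -32.4 kcal/mol at ωB97M-V/def2-TZVP: a shift of -2.3 kcal/mol. Over 289 counted steps of this class, the shift has its median at -2.9 kcal/mol; -3.4 kcal/mol to -2.6 kcal/mol holds eight of ten; among those counted, this step lies over that span. For a further step in this class, the class's rule gives that step's reaction energy at ωB97M-V/def2-TZVP as the one at M06-2X/def2-TZVP less 2.9 kcal/mol; 0.5 kcal/mol is the margin, as far as that span reaches from the median; the margin is on the shift between the two levels alone, not on how accurate either level is. On this step: -30.1 kcal/mol less 2.9 kcal/mol gives -33.0 kcal/mol; at ωB97M-V/def2-TZVP the calculation gives -32.4 kcal/mol, a gap of 0.6 kcal/mol, outside the margin.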